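`COC(=O)N[C:9](COC/[CH:3]=[CH:4]/[CH:6]=[CH2:5])=[CH2:2]`

The bonds C5-C2 and C3-C9 have to be made across `COC(=O)N[C:9](COC/[CH:3]=[CH:4]/[CH:6]=[CH2:5])=[CH2:2]>>COC(=O)N[C@:9]12COC[C@@H:3]1[CH:4]=[CH:6][CH2:5][CH2:2]2`. As drawn, from left to right, this step is an intramolecular Diels-Alder reaction. The reactant `[CH2:5]=[CH:6]/[CH:4]=[CH:3]/COC[C:9](=[CH2:2])NC(=O)OC` is an open chain with two reacting parts. One is the diene running through C3, C4, C6 and C5, with its C4-C3 double bond drawn E and C5 as a methylene end. C3 carries one hydrogen and a methylene group, and this methylene leads through an ether oxygen and another methylene to C9. C9 is doubly bonded to the methylene end C2 and carries the nitrogen of a methyl carbamate group. The product `COC(=O)N[C@@:9]12[CH2:2][CH2:5][CH:6]=[CH:4][C@H:3]1COC2` is a bicycle whose two rings share the C3-C9 bond. The six-membered carbocycle contains C3, C4, C6, C5, C2 and C9, and the five-membered ring contains C3, C9, the two methylene groups and the ether oxygen. C5-C6, C4-C3 and C2-C9 each drops to a single bond, and C6-C4 rises to a double bond. C5 and C2 are now ring methylene groups. C9 is bound to nitrogen and three carbons, C3 to hydrogen and three carbons, and both are drawn as stereocentres. The two levels differ in how the energy is computed, not in the structures: the geometries are those of B3LYP-D3(BJ)/def2-SVP; all energies are electronic energies in the gas phase; by reaction energy is meant the difference between the reactant and the product, each at its lowest located minimum. At B3LYP/def2-SVP this step's reaction energy is -21.0 kcal/mol; at B3LYP-D3(BJ)/def2-SVP it is -27.4 kcal/mol; that is a shift of -6.4 kcal/mol. For this class (360 counted steps), the shift has a median of -5.7 kcal/mol, eight of ten from -7.7 kcal/mol to -2.5 kcal/mol; this step is among those counted and lies inside that span. Given a further step of the class, its reaction energy at B3LYP/def2-SVP less 5.7 kcal/mol stands for the one at B3LYP-D3(BJ)/def2-SVP; 3.2 kcal/mol is the margin, as far as that span reaches from the median; the margin tells how well the one level can stand in for the other in this class, not how accurate either is. On this step: -21.0 kcal/mol less 5.7 kcal/mol gives -26.7 kcal/mol, against -27.4 kcal/mol at B3LYP-D3(BJ)/def2-SVP; the difference, 0.7 kcal/mol, is inside the margin.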